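Let me start with the fork. Both paths leave from the same molecule, `N#CC[C@@H]1C(=O)C=C1Cl`. One path ends in the E-alkene, `N#CC/C=C(/Cl)C=C=O`. The other ends in the Z-alkene, `N#CC/C=C(\Cl)C=C=O`. The bonds that change are the same on both. What differs is the name of the new alkene.

I read the structure before anything else. It is a ring of four atoms, with one ketone carbon, one ring double bond and one saturated carbon.

Now I put labels on it: `N#CC[C@@H:5]1[C:3](=O)[CH:4]=[C:6]1Cl`. C3 carries the carbonyl oxygen. C4 carries one hydrogen and is double-bonded to C6. C6 carries the chlorine. C5 stands between C6 and C3, and it carries one hydrogen and the cyanomethyl group. As drawn, C5 is a stereocentre.

Next I write the step out: `N#CC[C@@H:5]1[C:3](=O)[CH:4]=[C:6]1Cl>>N#CC/[CH:5]=[C:6](/Cl)[CH:4]=[C:3]=O`. C3-C5 breaks, and the ring opens. C3-C4 rises to a double bond, and C3 ends up in a ketene. C5-C6 rises to a double bond. C4-C6 drops to a single bond. That makes one broken bond and three changes of order, all in the same step. Nothing happens at the cyano group, and the carbon-chlorine bond stays in place.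

The fork lies at C5-C6. This new double bond has the cyanomethyl group on C5. On C6 it has the chlorine and the ketene arm. These groups can take two arrangements, and they carry the two names, E-alkene and Z-alkene.

So what is open? How high is the barrier on each path? Which path is favoured, and by how much? How do the two saddle points compare? How do the two products compare?

I take the saddle points first. I want to place each one along its path, and I want the charges on the two carbons of the breaking bond. I fix my terms: by bond order is meant the Wiberg bond order in the IAO basis, by charge the IAO charge, at B3LYP-D3(BJ)/def2-SVP. As for the place along the path, the transition state is central in both paths.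

Now the heights. Both paths share one reactant. I fix the convention too: the level is ωB97M-V/def2-TZVP//B3LYP-D3(BJ)/def2-SVP in the gas phase and the energies are given in electronic energy, unless something else is named; a barrier is counted from the reactant at its lowest located minimum.

I put the E-alkene path beside the Z-alkene path. Going from the E-alkene path to the Z-alkene path lowers the barrier in electronic energy above the reactant at its lowest located minimum at ωB97M-V/def2-TZVP//B3LYP-D3(BJ)/def2-SVP in the gas phase by 3.4 kcal/mol, from 29.3 kcal/mol to 25.9 kcal/mol. On these two barriers, the Z-alkene path is favoured over the E-alkene path, of the paths computed.

Back to the saddle points. The breaking bond has C3 at one end and C5 at the other. How do the charges on these two atoms compare between the paths? The two paths are about the same in the charge on C3 and the charge on C5, all at the transition state.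

The products come next. Each is a ketene with the same atoms and the same connections, and they differ in the alkene arrangement alone. How do the two reaction energies compare? The reaction energy in electronic energy between the separate, relaxed molecules of the two sides at ωB97M-V/def2-TZVP//B3LYP-D3(BJ)/def2-SVP in the gas phase on the E-alkene path, -0.7 kcal/mol, and that on the Z-alkene path, -1.6 kcal/mol, are about the same.

Finally I look at the two barriers again, this time at the level used for the geometries. There, the barrier in electronic energy above the reactant at its lowest located minimum at B3LYP-D3(BJ)/def2-SVP in the gas phase on the E-alkene path, 26.4 kcal/mol, is higher than that on the Z-alkene path, 22.6 kcal/mol.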